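The drawn structures are the substrate, the acetyl dimethylaminopyridinium and the isobutyrate on the left, with three neutral products on the right: `NC(=O)c1cn(CCO)c([C@H](c2ccccc2)[OH:4])cc1=O.CN(C)c1cc[n+:2]([C:3](C)=O)cc1.CC(C)C(=O)[O-:8]>>C[C:3](=O)[O:4][C@@H](c1ccccc1)c1cc(=O)c(C(N)=O)cn1CCO.CC(C)C(=O)[OH:8].CN(C)c1cc[n:2]cc1`. The drawing shows an acyl transfer from an acyl pyridinium ion to an alcohol, with a carboxylate taking the proton. In the substrate O4 and H4 form a hydroxyl group. The carbon bearing this group also bears a phenyl ring and a six-membered ring with one nitrogen. In the acetyl dimethylaminopyridinium the acetyl carbon C3 is bonded to the positively charged ring nitrogen N2. The isobutyrate bears its negative charge on O8. Between the two sides O4-C3 forms and H4-O8 forms, while C3-N2 breaks and O4-H4 breaks.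

The forecaster was shown the drawings, the bonds that change, the method and what was asked, and no number. The forecaster expected the reactants to lie as a tight ion pair. It reasoned that the main cost would be reorganising this pair and bending the planar acyl carbon towards a tetrahedral geometry. The forecaster judged the acyl pyridinium a very good acylating agent, but the dimethylamino group should make it somewhat less electrophilic. It argued that proton removal would supply nucleophilic power exactly as the new bond formed. The forecaster reasoned that in the gas phase a carboxylate would be a strong base towards an alcohol only with the developing alkoxide stabilised by the acyl cation. The oxygen attacking C3 should need substantial negative charge at the transition state, so the proton should have moved largely to the carboxylate. The forecaster therefore expected H4 to sit closer to O8, with a short H4-O8 contact and a stretched O4-H4 bond.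

The source of energies and structures is OrbMol v2 (a neural network potential). The potential approximates ωB97M-V with def2-TZVPD. A small network taught on related steps at the potential's target DFT level corrected the electronic energies. Throughout, the measure is gas-phase electronic energy, from the starting minimum; at the reactant end the molecules lie together as one complex. The step carries an 11.2 kcal/mol barrier. The blind guess of 10.0 kcal/mol for the barrier proved 1.2 kcal/mol too low. The energy balance of the step is a -14.8 kcal/mol reaction energy between the minima at either end, the products lying together as one complex. One conformer and arrangement of the partners was followed, and a lower one may exist.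

The bonds at the acyl carbon come next. Wiberg bond orders were taken from GFN2-xTB. The ester linkage has O4-C3 of length 1.36 Å at the product end of the path, against O4-C3 measuring 2.30 Å at the saddle point. The same atoms show an O4-C3 bond order of 0.19. The acyl carbon's bond to the ring nitrogen has C3-N2 of length 1.46 Å at the path's reactant end, against C3-N2 measuring 1.51 Å in the transition structure. That bond carries a C3-N2 bond order of 0.87.

The remaining question is the place of H4. The hydroxyl bond shows an O4-H4 bond order of 0.16. Its length is O4-H4 measuring 1.00 Å in the path's first minimum, against O4-H4 measuring 1.51 Å at the saddle point. The guess of 1.38 Å for O4-H4 was 0.13 Å too short. On the carboxylate side the computation shows an H4-O8 bond order of 0.68. The acid shows H4-O8 measuring 0.97 Å at the product end, against H4-O8 measuring 1.04 Å at the saddle. The guess of 1.10 Å for H4-O8 came out 0.06 Å too long. Zero-point energy is left out of the electronic energies, while a hydrogen moves in this step. The drawing leaves out a hydrogen bond from a hydroxyl hydrogen that stays on its atom to an oxygen (two bonds from O8), present at all three points. The path ends with the pyridine off the carbon, and a shallow adduct in between cannot be ruled out at the reference level.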